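A: The structures first: `O=C[C@H]1[C@H](c2ccccc2)[C@@H:9]2[CH:3]=[CH:2][C@H:6]1[C:1](=O)[O:8]2>>O=[C:1]=[O:8].O=C[C@H]1[C@H](c2ccccc2)[CH:9]=[CH:3][CH:2]=[CH:6]1`. The forecaster thought at once of the lactone bridge leaving as carbon dioxide.

B: What name does the drawing give the step?

A: As drawn, from left to right, this step is a retro-Diels-Alder loss of carbon dioxide from the bicyclic adduct of a 2-pyrone and an alkene.

B: Then read the bonds off for me. Which ones go, and what has to change around them?

A: Two bonds break: C6-C1, which ties a ring carbon to the carbonyl carbon, and C9-O8, which ties another ring carbon to the bridging oxygen. C1 and O8 leave as one molecule, and O8-C1 rises to a double bond. In the ring, C3-C9 rises to a double bond, C6-C2 rises to a double bond, and C2-C3 drops to a single bond. What remains is a six-membered carbocycle, with the phenyl group and the aldehyde group on its two saturated carbons.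

B: What did the forecaster make of the barrier, seeing only that much?

A: The forecaster reasoned that carbon dioxide as the leaving fragment should ease the barrier. The polar carbon-oxygen bond should help as well.

B: And the geometry at the saddle point?

A: The forecaster expected C6-C1 and C9-O8 both to be clearly stretched and still short of full separation.

B: What about its position along the path?

A: A strong driving force should come from carbon dioxide and the conjugated diene. The forecaster concluded that the transition state should come before the midpoint of the change, so it should count as early.

B: Now the calculation. How high is the climb?

A: Unless something else is named, an energy here is an electronic energy at ωB97M-V/def2-TZVP on geometries from B3LYP-D3(BJ)/def2-SVP in the gas phase, and a barrier is counted from the minimum at the reactant end of the path. For this step the calculation arrives at a barrier of 37.6 kcal/mol in electronic energy above the minimum at the reactant end of the path at ωB97M-V/def2-TZVP//B3LYP-D3(BJ)/def2-SVP in the gas phase. The blind forecast of 33.0 kcal/mol for the barrier in electronic energy above the minimum at the reactant end of the path at ωB97M-V/def2-TZVP//B3LYP-D3(BJ)/def2-SVP in the gas phase was 4.6 kcal/mol too low.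

B: And the other end of the path?

A: The step comes out with a reaction energy in electronic energy between the minima at the two ends of the path at ωB97M-V/def2-TZVP//B3LYP-D3(BJ)/def2-SVP in the gas phase that comes to -6.2 kcal/mol.

B: Is the saddle point a genuine one, and does its motion involve both bonds?

A: The optimised structure has a single imaginary frequency of 493i cm-1. Of the stretching of the two breaking bonds in the imaginary mode, C6-C1 makes up 63%, and of the stretching of the two breaking bonds in the imaginary mode, C9-O8 makes up 37%.

B: Take the carbon-carbon bond on its own.

A: The path opens with C6-C1 measuring 1.53 Å at the reactant end of the path and reaches C6-C1 measuring 1.78 Å at the transition state. The forecast of 2.15 Å for C6-C1 was 0.37 Å too long.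

B: And the carbon-oxygen bond?

A: Here the distance goes from C9-O8 measuring 1.45 Å at the reactant end of the path to C9-O8 measuring 2.20 Å at the transition state. The forecast of 2.05 Å for C9-O8 was 0.15 Å too short, which counts as a hit.

B: Distances are one measure. What else is there?

A: By bond order is meant the Wiberg bond order in the IAO basis, by charge the IAO charge, at B3LYP-D3(BJ)/def2-SVP. The saddle point carries C6-C1 with a bond order of 0.60 at the transition state and C9-O8 with a bond order of 0.26. In the ring stand C6-C2 with a bond order of 1.26, C3-C9 with a bond order of 1.42 and C2-C3 with a bond order of 1.46. The departing fragment has O8-C1 with a bond order of 1.51.

B: Where does that leave the two breaking bonds?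

A: C6-C1 has covered 36% of the way to its product bond order, and C9-O8 has covered 71% of the way to its product bond order. C9-O8 is further along than C6-C1 at the transition state. Along the path the bonds change in one stage.

B: And the position of the transition state on the path?

A: The two breaking bonds have made 53% of their change in bond order on average at the transition state. The blind forecast that the transition state would be early does not hold: this is a central transition state.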